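What can be read off the drawing before any energy is asked for? The reactant `FC(F)[c:1]1c[cH:12][cH:11][cH:4][c:2]1[O:7][CH2:3][CH:9]=[CH2:6]` is a benzene ring whose carbon C2 carries an ether oxygen, O7. That oxygen holds an allyl chain running C3, C9, C6, with a methylene at C3 and a terminal methylene at C6. Next to C2 on one side stands C1, which bears the difluoromethyl group. On the other side stands C4, which bears only a hydrogen. The product `FC(F)[C:1]1=C[CH:12]=[CH:11][C@@H:4]([CH2:6][CH:9]=[CH2:3])[C:2]1=[O:7]` has the allyl chain on C4 and a carbonyl oxygen on C2. O7-C3 breaks and C4-C6 forms. C2-O7 rises to a double bond, and so does C3-C9, while C9-C6 drops to a single bond. At the transition state six labelled atoms, O7, C2, C4, C6, C9 and C3, make up a ring in a chair shape.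

What would one guess from that alone? The forecaster reasoned that making the new carbon-carbon bond is the act that costs the ring its sextet. It thought that loosening the bond at oxygen would be helped by the oxygen lone pairs and would cost less, so the breaking bond should run ahead of the forming one. The forecaster judged that the dienone should lie above the ether, which would push the transition state past the midpoint, but it thought that the uneven timing would keep it central. The forecaster pictured a single transition state with no intermediate, so the path should run in one stage. The forecaster argued that the difluoromethyl group would pull electron density from the ring and should add somewhat to the barrier.

Now the checking. Two conventions have to be fixed beforehand: energies are given in electronic energy at B3LYP-D3(BJ)/def2-SVP in the gas phase, unless something else is named, and a barrier is counted from the minimum at the reactant end of the path; and bond orders are Wiberg bond orders in the IAO basis.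

Where do the two key bonds stand near the reactant end of the stretch? In the calculation, 4% into the stretch of the path in which the bonds change, the electronic energy at B3LYP-D3(BJ)/def2-SVP in the gas phase stands at 10.8 kcal/mol above the minimum at the reactant end of the path; C4-C6 is 2.62 Å long (bond order 0.05), O7-C3 is 1.55 Å long (0.84).

The next thing to know is the top of the path. Its position is plain: the transition state lies at 54% of the stretch of the path in which the bonds change. The climb comes out as a barrier of 29.6 kcal/mol in electronic energy above the minimum at the reactant end of the path at B3LYP-D3(BJ)/def2-SVP in the gas phase. A second functional on the same geometries yields a barrier of 36.3 kcal/mol in electronic energy above the minimum at the reactant end of the path at ωB97M-V/def2-TZVP//B3LYP-D3(BJ)/def2-SVP in the gas phase. On the height, the blind forecast of 33.0 kcal/mol for the barrier in electronic energy above the minimum at the reactant end of the path at B3LYP-D3(BJ)/def2-SVP in the gas phase came out 3.4 kcal/mol too high.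

How does that saddle point rate when the bond changes themselves are the yardstick? The blind forecast that the transition state would be central holds: judged by how far the bond changes have come, the transition state is central.

Which of the two bonds moves when? For the ether bond, O7-C3 is half changed at 37% of the stretch of the path in which the bonds change. For the new carbon-carbon bond, C4-C6 is half changed at 63% of that stretch. Concerning the sequence, the blind forecast that O7-C3 would change before C4-C6 along the path holds: along the path O7-C3 changes before C4-C6.

What remains to be looked at is the product end, where the allyl chain sits at C4 and has left the oxygen. There, 96% into the stretch of the path in which the bonds change, the electronic energy at B3LYP-D3(BJ)/def2-SVP in the gas phase stands at 17.3 kcal/mol above the minimum at the reactant end of the path; C4-C6 is 1.70 Å long (bond order 0.83), O7-C3 is 2.50 Å long (0.05).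

Is there any pause along the way? As to the shape of the path, the blind forecast that the path would run in one stage holds: the path runs in one stage.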